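How high are the barriers when this fluorinated diene shifts its bonds, and how do the competing transition states compare?

Let us begin with the drawing, `F[C@@H:1]([CH:5]=[CH2:7])[CH2:8][C:3](c1ccccc1)=[CH2:4]`. C1 carries the fluorine and one hydrogen. It is bonded to C5, the inner carbon of a vinyl group whose outer end is C7, and to C8, a methylene carbon. C8 leads on to C3, which bears the phenyl group and a double bond to the methylene end C4. Fluorine and phenyl are the only groups other than hydrogen on these six carbons.

Now look at the change as drawn: `F[C@@H:1]([CH:5]=[CH2:7])[CH2:8][C:3](c1ccccc1)=[CH2:4]>>F/[CH:1]=[CH:5]/[CH2:7][CH2:4][C:3](c1ccccc1)=[CH2:8]`. C7-C4 forms and C1-C8 breaks. C5-C1 rises to a double bond and C8-C3 rises to a double bond, while C7-C5 drops to a single bond and C3-C4 drops to a single bond.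

Every path makes and breaks these same bonds, so the fork lies in the names of the paths. At the transition state the reacting atoms form a ring of six atoms, and that ring can lie roughly as in the chair form of cyclohexane or roughly as in its boat form. The new double bond on the fluorine-bearing carbon can also appear in two geometries, as the E-alkene `C=C(CC/C=C/F)c1ccccc1` or as the Z-alkene `C=C(CC/C=C\F)c1ccccc1`. That gives four paths: the chair E-alkene path, the boat E-alkene path, the chair Z-alkene path and the boat Z-alkene path.

Before any number, consider what a forecaster with only the structures in hand expected. The forecaster reasoned that the chair would keep the two allyl fragments staggered and would spare the central carbons the repulsion that the boat should suffer. The forecaster expected that both chair paths would lie clearly below both boat paths. The forecaster reasoned that fluorine could point outward in the chair and give the E-alkene, or could lean toward the other allyl fragment and give the Z-alkene. The forecaster thought that the outward position should still be favoured, which would put the chair E-alkene path below the chair Z-alkene path. The same argument was thought to apply to the boat, with an added contact between fluorine and hydrogen on the Z side. The boat Z-alkene path should then lie above the boat E-alkene path and should be the highest of the four.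

What follows is electronic energy at ωB97M-V/def2-TZVP on geometries from B3LYP-D3(BJ)/def2-SVP in the gas phase, with each barrier counted from the reactant at its lowest located minimum, wherever nothing else is named. The blind forecast that the barriers would rise in the order the chair E-alkene path, the chair Z-alkene path, the boat E-alkene path and the boat Z-alkene path holds as far as the calculation tells them apart: in rising order of the barrier in electronic energy above the reactant at its lowest located minimum at ωB97M-V/def2-TZVP//B3LYP-D3(BJ)/def2-SVP in the gas phase: the chair E-alkene path, 37.8 kcal/mol, and the chair Z-alkene path, 38.4 kcal/mol, about the same; the boat Z-alkene path, 46.0 kcal/mol, and the boat E-alkene path, 46.4 kcal/mol, about the same.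

Take the two chair paths. The barrier in electronic energy above the reactant at its lowest located minimum at ωB97M-V/def2-TZVP//B3LYP-D3(BJ)/def2-SVP in the gas phase of the chair E-alkene path and that of the chair Z-alkene path lie 0.6 kcal/mol apart, which counts as about the same. In the calculation, the chair E-alkene path and the chair Z-alkene path lie too close to name a winner. Within the E-alkene pair, the barrier in electronic energy above the reactant at its lowest located minimum at ωB97M-V/def2-TZVP//B3LYP-D3(BJ)/def2-SVP in the gas phase of the chair E-alkene path lies 8.6 kcal/mol below that of the boat E-alkene path. And across both changes at once, the barrier in electronic energy above the reactant at its lowest located minimum at ωB97M-V/def2-TZVP//B3LYP-D3(BJ)/def2-SVP in the gas phase of the boat Z-alkene path lies 8.2 kcal/mol above that of the chair E-alkene path. As for the products, in rising order of the reaction energy in electronic energy between the reactant and the product, each at its lowest located minimum at ωB97M-V/def2-TZVP//B3LYP-D3(BJ)/def2-SVP in the gas phase: the chair E-alkene path, 0.7 kcal/mol, and the boat Z-alkene path, 0.8 kcal/mol, and the chair Z-alkene path, 0.9 kcal/mol, and the boat E-alkene path, 1.4 kcal/mol, about the same.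

Now to the saddle points, one question at a time: how long are the two bonds in flux? C7-C4 at the transition state of the chair E-alkene path, 1.78 Å, and C1-C8, 1.76 Å, are about the same. On the Z side of the chair, C7-C4 at the transition state of the chair Z-alkene path, 1.77 Å, is shorter than C1-C8, 1.81 Å. Among the boats, C7-C4 at the transition state of the boat Z-alkene path, 2.19 Å, and C1-C8, 2.16 Å, are about the same. Setting all four side by side for the forming bond, in rising order of the length of C7-C4 at the transition state: the chair Z-alkene path, 1.77 Å, and the chair E-alkene path, 1.78 Å, about the same; the boat E-alkene path, 2.17 Å, and the boat Z-alkene path, 2.19 Å, about the same. For the breaking bond, in rising order of the length of C1-C8 at the transition state: the chair E-alkene path, 1.76 Å; the chair Z-alkene path, 1.81 Å; the boat E-alkene path, 2.14 Å, and the boat Z-alkene path, 2.16 Å, about the same.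

How far has each bond come? Here one note is needed: the bond orders are of Wiberg's kind, in the IAO basis and the charges are IAO charges, at B3LYP-D3(BJ)/def2-SVP. By the computed progress of the bonds, C7-C4 is further along than C1-C8 at the transition state of the chair E-alkene path. Likewise, at the transition state of the chair Z-alkene path, C1-C8 is less advanced than C7-C4. As for the position along the path, the transition state is central in all four paths. The fluorine-bearing carbon shows a charge of 0.19 e on C1 at the transition state of the chair E-alkene path and a charge of 0.17 e on C1 at the transition state of the boat E-alkene path.

Does the C7-C4 distance at the transition state go along with the barrier here?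

Among the four paths, in every pair that differs in both, the lower barrier in electronic energy above the reactant at its lowest located minimum at ωB97M-V/def2-TZVP//B3LYP-D3(BJ)/def2-SVP in the gas phase goes with the shorter C7-C4 distance at the transition state.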